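In `C[C:9]1=[CH:8][CH:1]=[CH:5]C1.C1COC([CH:2]=[O:7])O1>>C[C@@:9]12C[C@@H:5]([CH:1]=[CH:8]1)[C@@H:2](C1OCCO1)[O:7]2` two bonds have to be made, C5-C2 and C9-O7. On the way, C2-O7 drops to a single bond, C5-C1 and C8-C9 each drop to a single bond, and C1-C8 rises to a double bond. The aldehyde `[O:7]=[CH:2]C1OCCO1` carries a 1,3-dioxolan-2-yl group on C2. Its counterpart in this comparison, `[O:7]=[CH:2]C(F)F`, carries a difluoromethyl group in that position, and the diene `C[C:9]1=[CH:8][CH:1]=[CH:5]C1` serves both. The varied group therefore stands on C2, an atom that gains a bond, and C2 is itself joined to O7, the other carbonyl atom that gains one. Two questions are open. What does the exchange of groups do to the barrier? And what becomes, at the transition state, of C5-C2, the bond at the changed atom, and of C9-O7, the bond one atom away from it?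

As a convention, unless the sentence names something else, read every energy as electronic energy at ωB97M-V/def2-TZVP on geometries from B3LYP-D3(BJ)/def2-SVP in the gas phase and every barrier as measured from the separated molecules. The calculation assigns a barrier of 10.4 kcal/mol in electronic energy above the separated molecules at ωB97M-V/def2-TZVP//B3LYP-D3(BJ)/def2-SVP in the gas phase for the 1,3-dioxolan-2-yl member. Its counterpart has a barrier of 9.4 kcal/mol in electronic energy above the separated molecules at ωB97M-V/def2-TZVP//B3LYP-D3(BJ)/def2-SVP in the gas phase for the difluoromethyl member. Side by side, the barrier in electronic energy above the separated molecules at ωB97M-V/def2-TZVP//B3LYP-D3(BJ)/def2-SVP in the gas phase of the 1,3-dioxolan-2-yl member lies 1.1 kcal/mol above that of the difluoromethyl member.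

Now the transition states, one bond at a time. By bond order is meant the Wiberg bond order in the IAO basis, at B3LYP-D3(BJ)/def2-SVP. The bond at the changed atom comes up for inspection there, and the optimised structures have C5-C2 at 1.91 Å at the transition state of the 1,3-dioxolan-2-yl member and C5-C2 at 1.94 Å at the transition state of the difluoromethyl member. Then to the other new bond: C9-O7 at the transition state of the difluoromethyl member, 2.18 Å, is shorter than that bond at the transition state of the 1,3-dioxolan-2-yl member, 2.23 Å. Which of the two new bonds has come further in each structure? At the transition state of the 1,3-dioxolan-2-yl member, C9-O7 is less advanced than C5-C2, and at the transition state of the difluoromethyl member, C5-C2 is further along than C9-O7. How do the two members compare in how evenly these bonds change? The two members are about the same in the share of its change in bond order that C5-C2 has made and the share of its change in bond order that C9-O7 has made, all at the transition state. And where on the path does the saddle point stand? The transition state is central in both members.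

At the far end of the step, with the product formed, the reaction energy in electronic energy between the separate, relaxed molecules of the two sides at ωB97M-V/def2-TZVP//B3LYP-D3(BJ)/def2-SVP in the gas phase for the difluoromethyl member, -21.2 kcal/mol, is lower than that for the 1,3-dioxolan-2-yl member, -18.3 kcal/mol. Returning to the barriers, the barrier in electronic energy above the separated molecules at B3LYP-D3(BJ)/def2-SVP in the gas phase for the difluoromethyl member, 5.5 kcal/mol, and that for the 1,3-dioxolan-2-yl member, 5.8 kcal/mol, are about the same.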